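The bonds to be made and broken in `Brc1ccc([C:1]2=[CH:7][C@H:10]3[CH:2]=[CH:8][C@@H:6]2[CH2:9][CH2:5]3)cc1>>Brc1ccc(-[c:1]2[cH:7][cH:10][cH:2][cH:8][cH:6]2)cc1.[CH2:9]=[CH2:5]` are these: C10-C5 and C6-C9 break, C9-C5 rises to a double bond, and no new bond forms between atoms that were apart.

Now read the reactant `Brc1ccc([C:1]2=[CH:7][C@H:10]3[CH:2]=[CH:8][C@@H:6]2[CH2:9][CH2:5]3)cc1` with me. Where do you start? Start at the two bridgehead carbons, C10 and C6, each of which bears one hydrogen. Three bridges of two carbons run between them: C7 and C1, C2 and C8, C9 and C5. Any two bridges and the bridgeheads make a six-membered ring, so you are looking at three such rings sharing one skeleton. Which bridges are unsaturated? C7-C1 is drawn as a double bond, and so is C8-C2, while C9 and C5 are methylene carbons joined by a single bond. The bromophenyl group stands on C1, and none of its own bonds changes.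

What leaves? The saturated bridge leaves, and C9 and C5 become ethene, `C=C`. What stays behind? The ring of C1, C7, C10, C2, C8 and C6 stays, and in `Brc1ccc(-[c:1]2[cH:7][cH:10][cH:2][cH:8][cH:6]2)cc1` it is a phenyl ring carrying the bromophenyl group. Look at what that asks of the bridgeheads. In the reactant, C10 and C6 each have four single bonds; in the product, each is a ring carbon with one hydrogen. So C10-C7, C10-C2, C1-C6 and C6-C8 gain double-bond character, while C7-C1 and C8-C2 give some up. Read in reverse, the drawing is ethene adding across C10 and C6 of that ring, so this is a retro-Diels-Alder step.

No structure was relaxed in a solvent: each number there rests on single points at the gas-phase geometries and is set against the gas phase; energies are electronic, at B3LYP-D3(BJ)/def2-SVP, the barrier counted from the minimum at the reactant end of the path; 0.5 kcal/mol or less counts as about the same.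

The calculation puts this step at a barrier of 29.3 kcal/mol in the gas phase.

Acetonitrile lowers the barrier by 0.4 kcal/mol in the conductor-like model and raises it by 0.2 kcal/mol in SMD: both count as about the same as in the gas phase.

Toluene lowers the barrier by 0.2 kcal/mol in the conductor-like model and raises it by 0.6 kcal/mol in SMD: the first counts as about the same as in the gas phase.

Acetonitrile and toluene leave the barrier about where the other does, 0.2 kcal/mol apart, both in the conductor-like model.

The charges are IAO charges.

The labelled atoms are the ring carbons C1, C7, C10, C2, C8 and C6 and the bridge carbons C9 and C5; at them C10-C5 and C6-C9 break, C9-C5 rises to a double bond, and C10-C7, C10-C2, C1-C6, C6-C8, C7-C1 and C8-C2 become the ring bonds of the product.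

The labelled atoms bear about as much charge, whatever its sign, at the transition state as at the reactant end of the path.

Of every 100 steps computed alike whose labelled atoms bear about as much charge, signs aside, at the transition state, acetonitrile in the conductor-like model lowers the barrier in 46, leaves it about the same in 36 and raises it in 18: this step is one of the 36 with about the same barrier; in SMD acetonitrile leaves this step's barrier about the same.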